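What sits at the reacting atoms of the two molecules on the left? In `COC(=O)[N-:5][N+:2](C)=[CH2:1]`, N5 bears a methoxycarbonyl group and a formal negative charge. Its neighbour N2 bears a methyl group and a formal positive charge, and a double bond joins N2 to the methylene end C1. In `C[C:3](C)=[CH2:9]`, C3 bears two methyl groups, and a double bond joins C3 to the methylene end C9.

As drawn, from left to right, this step is a 1,3-dipolar cycloaddition of an azomethine imine to an alkene.

What stands on the right? One molecule, `COC(=O)[N:5]1[N:2](C)[CH2:1][CH2:9][C:3]1(C)C`, with a five-membered ring. Its two ring nitrogens carry no formal charge.

Which bonds are new, and which are gone? Two bonds form: C1-C9 and N5-C3. The two drawn double bonds are gone: C1-N2 drops to a single bond, and C9-C3 drops to a single bond.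

What do the new bonds join? N5-C3 links the nitrogen bearing the methoxycarbonyl group to the carbon bearing two methyl groups. C1-C9 links two methylene carbons, one from each molecule on the left.

One set of geometries, optimised at B3LYP-D3(BJ)/def2-SVP, serves both levels; all energies are electronic energies in the gas phase; by reaction energy is meant the difference between the separate, relaxed molecules of the two sides. This step's reaction energy reads -50.3 kcal/mol at B3LYP-D3(BJ)/def2-SVP and -40.8 kcal/mol at B3LYP-D3(BJ)/def2-TZVP: a shift of +9.5 kcal/mol. Among the 238 steps counted for this class, the shift has its median at +8.8 kcal/mol; +8.0 kcal/mol to +10.1 kcal/mol holds eight of ten; this step is among those counted and lies inside that span. With a further step of this class in hand, the estimate of the reaction energy at B3LYP-D3(BJ)/def2-TZVP is the value at B3LYP-D3(BJ)/def2-SVP plus 8.8 kcal/mol, allowing 1.3 kcal/mol (how far that span reaches from its median); the margin is on the shift between the two levels alone, not on how accurate either level is. Worked on this step, -50.3 kcal/mol plus 8.8 kcal/mol makes -41.5 kcal/mol; the value computed at B3LYP-D3(BJ)/def2-TZVP is -40.8 kcal/mol, a gap of 0.7 kcal/mol, inside the margin. For steps of this kind the more reliable ωB97M-V/def2-TZVP puts the reaction energy about 11 kcal/mol lower than B3LYP-D3(BJ)/def2-TZVP does, which would make it about -52 kcal/mol for this step.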